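`[CH2:8]=[N+:2]=[N-:4].C[C:7]([N+](=O)[O-])=[CH2:5]>>C[C@@:7]1([N+](=O)[O-])[CH2:8][N:2]=[N:4][CH2:5]1`

`[CH2:8]=[N+:2]=[N-:4].CC(C)[C:7](C)=[CH2:5]>>CC(C)[C@:7]1(C)[CH2:8][N:2]=[N:4][CH2:5]1`

The two reactions drawn here belong to one class: read from left to right, each is a 1,3-dipolar cycloaddition of a diazo compound to an alkene.

The single change between the two structures is the group on C7: a nitro group in the nitro member, an isopropyl group in the isopropyl member. That group stands directly on an atom that gains a new bond. The partner in both members is diazomethane, the chain C8, N2, N4, with a formal positive charge on N2 and a formal negative charge on N4. Each alkene has a terminal methylene carbon, C5, doubly bonded to C7, and C7 also carries a methyl group. In both reactions C8-C7 forms and N4-C5 forms, and no pair of bonded atoms comes apart. C8-N2 drops to a single bond, and C7-C5 drops to a single bond. Each product is a five-membered ring with a nitrogen-nitrogen double bond. The ring runs C7, C8, N2, N4, C5 and back to C7, and its C7 is a quaternary carbon holding the methyl group and the varied group.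

No structure is optimised anew in the solvent model: the geometries are the gas-phase ones; electronic energy and the level B3LYP-D3(BJ)/def2-SVP hold for every barrier here; a gap is called only where it is larger than 1.0 kcal/mol; the zero of both barriers is the separated molecules. In the gas phase one finds a barrier of 9.6 kcal/mol for the nitro member and of 15.9 kcal/mol for the isopropyl member; the gap is 6.3 kcal/mol, and the lower barrier is the nitro member's. The nitro member comes to a barrier of 9.7 kcal/mol in a conductor-like polarizable continuum model of acetonitrile, the isopropyl member to one of 16.6 kcal/mol: the nitro member has the lower one, by 6.9 kcal/mol. The change from the gas phase to the conductor-like model of acetonitrile moves the nitro member's barrier by +0.1 kcal/mol and the isopropyl member's by +0.7 kcal/mol; taken as the isopropyl member's barrier less the nitro member's, the gap is +6.3 kcal/mol in the gas phase and +6.9 kcal/mol in the conductor-like model of acetonitrile, a move of 0.6 kcal/mol. Among 120 counted pairs that 137 reactions of the class form, the sizes of the moves have these medians: 0.8 kcal/mol for a barrier, 0.5 kcal/mol for a gap; for eight of ten gaps the move is 1.1 kcal/mol or less; the order that is called in the gas phase, in 100 pairs, stands in the conductor-like model of acetonitrile in 95, is turned round in none and is too close to call in 5; the count holds this pair too. For a further pair of this class, the gap in the conductor-like model of acetonitrile is usually found within 1.1 kcal/mol of the gap in the gas phase; against a gap's 0.5 kcal/mol, a barrier's own median move is 0.8 kcal/mol: more, but not twice as much; none of these numbers says how accurate the continuum model is. This pair's gap moves by 0.6 kcal/mol, within the 1.1 kcal/mol that eight of ten keep; and the order stands: the lower barrier is the nitro member's in the gas phase and in the conductor-like model of acetonitrile.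

How often such an estimate holds was counted on some computed cases of the class; for further cases it may hold less often.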